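Student: How close can somebody get to the transition state of this ring opening from the drawn structures alone?

A good case to test that on. The forecaster could see the two structures, the list of bonds that change, and the method and medium that would be applied. It saw no energy, no length and no bond order from the calculation itself.

Let us look at what it looked at. The reactant is `[H]/N=[C:5]1\[C-:1](N)[C@:2]2(C)N[N@+:7]12C` and the product is `[H]/N=[c:5]1\[c:1](N)[c:2](C)[nH][n:7]1C`. In the reactant N7 carries a formal positive charge and a methyl group, and it is bonded to C5 and to C2. C1 carries the formal negative charge and an amino group, and it sits between C5 and C2. C2 bears a methyl group. The only bond that has to go is N7-C2, which breaks, and the product is drawn without formal charges.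

The forecaster reasoned that the electron pair of the breaking bond would stay on N7 and cancel its positive charge. It reasoned that the lone pair on C1 would answer the electron deficiency arising at C2. The forecaster argued that the opening of the small ring and the cancelling of the separated charges would pull the same way. With that pull it expected a small barrier. The forecaster thought that the negative carbon was already placed to push into the breaking bond. A transition state of this kind should therefore come early on the path, and the breaking bond should be stretched only somewhat beyond its starting value.

Now the calculation. On the course of the reaction, the path has a single stage, and the saddle point has a single imaginary frequency of 485i cm-1. The geometry at the start shows N7-C2 at 1.46 Å at the reactant end of the path, and the next point of interest has N7-C2 at 1.66 Å at the transition state. To follow the electrons we need a convention: bond orders are Wiberg bond orders in the IAO basis and charges are IAO charges, at B3LYP-D3(BJ)/def2-SVP. The calculation gives N7-C2 with a bond order of 0.60 at the transition state, beside C1-C2 with a bond order of 1.13 and N7-C5 with a bond order of 0.82. As for progress, N7-C2 has covered 32% of the way to its product bond order. The nitrogen begins with a charge of 0.06 e on N7 at the reactant end of the path and then carries a charge of -0.03 e on N7 at the transition state.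

For the energies one more convention is needed: barriers are counted from the minimum at the reactant end of the path; unless something else is named they are given in electronic energy, in the gas phase, at ωB97M-V/def2-TZVP//B3LYP-D3(BJ)/def2-SVP. The calculation gives a barrier of 6.7 kcal/mol in electronic energy above the minimum at the reactant end of the path at ωB97M-V/def2-TZVP//B3LYP-D3(BJ)/def2-SVP in the gas phase. For the whole step it gives a reaction energy of -85.0 kcal/mol in electronic energy between the minima at the two ends of the path at ωB97M-V/def2-TZVP//B3LYP-D3(BJ)/def2-SVP in the gas phase.

That leaves the comparison, item by item. On the height of the climb, the blind forecast of 8.0 kcal/mol for the barrier in electronic energy above the minimum at the reactant end of the path at ωB97M-V/def2-TZVP//B3LYP-D3(BJ)/def2-SVP in the gas phase came out 1.3 kcal/mol too high, which counts as a hit. On the place of the saddle point along the path, the blind forecast that the transition state would be early holds: the transition state is early. On the length of the breaking bond, the blind forecast of 1.90 Å for N7-C2 at the transition state came out 0.24 Å too long.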